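The forecaster thought first that a pyrrole would attack the carbon of a protonated imine. The reaction as drawn is `c1n(c([nH]c(=O)c1/[NH+:8]=[C:7](/C)c1ccc(cc1)F)=O)[C@H]1C[C@H]([C@@H](C1)CO)O.c1[cH:4][c:1](C)[nH:9]c1.c1ccccc1OP(=O)(Oc1ccccc1)[O-]>>O=c1[nH]c(n([C@H]2C[C@@H](O)[C@H](CO)C2)cc1[NH:8][C@:7](c1ccc(cc1)F)([C@@H:4]1C=C[NH+:9]=[C:1]1C)C)=O.c1cccc(OP([O-])(Oc2ccccc2)=O)c1`.

As drawn, the step is an addition of an indole or pyrrole to an iminium ion, with a phosphate beside both.

What do the drawn structures show? In the reactants, C7 carries a methyl group and a fluorophenyl ring and is doubly bonded to N8, which bears the positive charge. C4 is a ring carbon of the pyrrole. It stands beside C1, the ring carbon with the methyl group, and C1 is bonded to the ring nitrogen N9. In the product, C7-C4 is a new bond and C4 is tetrahedral. C7-N8 and C4-C1 are single bonds there, C1-N9 is a double bond, and N9 bears the positive charge. The diphenyl phosphate stands on both sides.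

How high should the barrier be? The forecaster reasoned that C7 would resist attack because a quaternary center would be built there. It thought that C7 would also spread its charge into the aryl ring. It judged that C4 would be less nucleophilic than the free alpha carbon. The forecaster argued that the phosphate would temper the electrophilicity of the cation. It reasoned that the ring on N8 would help by making the iminium more electrophilic. It assumed that the entropy penalty would be small because the partners would be pre-associated.

How long should the forming bond be at the transition state? The forecaster expected a late transition state because the pyrrole ring would be dearomatized with no proton removed. It expected C7-C4 to be somewhat stretched at the quaternary center.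

What height does the calculation give? The zero is the starting minimum, with gas-phase free energy (298 K, 1 atm, low modes treated after Grimme), save where noted; at the start of the path the molecules form a single complex. Both geometries and energies are those of OrbMol v2 (a neural network potential). For this step the calculation arrives at a 23.6 kcal/mol barrier. The blind forecast of 20.0 kcal/mol for the barrier lies 3.6 kcal/mol under the calculated value. The path started from a single starting conformer.

What separates the two sides of the step? The computed step comes with a reaction energy of 22.4 kcal/mol from start to end of the path, where the products stay together as an ion pair.

How far have the bonds changed at the saddle point? GFN2-xTB gave the Wiberg bond orders. For the bond between the two partners, the calculation gives a bond order of 0.58 for C7-C4 at the transition state. The two bonds that flank it show a bond order of 1.17 for C7-N8 and a bond order of 1.15 for C4-C1. In the ring, the same structure has a bond order of 1.49 for C1-N9.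

What length does the bond between the partners reach? The optimised geometries give a C7-C4 distance of 1.65 Å at the product end of the path, beside C7-C4 at 1.85 Å in the transition structure. The forecast of 2.08 Å for C7-C4 is 0.23 Å longer than the calculated value. The potential stands in for ωB97M-V/def2-TZVPD. One shift fitted to DFT on related steps raised the energy of the saddle point by four tenths of a kcal/mol.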